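How high is the barrier of this rearrangement, and what exactly does that number count?

Look at the drawing first: `C[C:7]([O:1][CH2:5][C:3](c1cccc([N+](=O)[O-])c1)=[CH2:6])=[S:2]>>C[C:7](=[O:1])[S:2][CH2:6][C:3](c1cccc([N+](=O)[O-])c1)=[CH2:5]`. C7 carries a methyl group and is bonded to S2 and O1. O1 is bonded to the methylene carbon C5, and C5 to C3. C3 carries a nitrophenyl ring and the terminal methylene carbon C6. S2-C6 forms and O1-C5 breaks. C7-O1 rises to a double bond and S2-C7 drops to a single bond, while C5-C3 rises to a double bond and C3-C6 drops to a single bond. The step drawn here, read from left to right, is a concerted [3,3] rearrangement of an O-allylic thiono compound to the S-allylic thiolo compound. The reacting atoms form a ring of six atoms at the transition state, a chair.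

The forecaster argued that large, soft sulfur would make the forming S2-C6 bond long and loose, and that the breaking O1-C5 bond would be fairly strong. The aryl group on C3 should lose some conjugation in the transition state, and that loss should raise the barrier slightly. The nitro group was expected to do little to the distant reacting bonds. The forecaster expected a clearly exothermic step, because a carbonyl should be far stronger than a thiocarbonyl. The change from a carbon-oxygen single bond to a carbon-sulfur single bond should not make up for that difference. The forecaster reasoned that the nitrophenyl group would change the reaction energy little, since it should conjugate with the alkene on both sides.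

To put a number on the climb: the level is ωB97M-V/def2-TZVP//B3LYP-D3(BJ)/def2-SVP in the gas phase and the energies are given in electronic energy, unless something else is named; a barrier is counted from the reactant at its lowest located minimum. The calculation gives a barrier in electronic energy above the reactant at its lowest located minimum at ωB97M-V/def2-TZVP//B3LYP-D3(BJ)/def2-SVP in the gas phase that comes to 32.9 kcal/mol. The blind forecast of 27.0 kcal/mol for the barrier in electronic energy above the reactant at its lowest located minimum at ωB97M-V/def2-TZVP//B3LYP-D3(BJ)/def2-SVP in the gas phase lies 5.9 kcal/mol under the calculated value.

Now the starting point of the count. The path itself begins at a minimum of its own. From there the count yields a barrier in electronic energy above the minimum at the reactant end of the path at ωB97M-V/def2-TZVP//B3LYP-D3(BJ)/def2-SVP in the gas phase that comes to 32.3 kcal/mol.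

Next, hold the structures still and change the level. Keeping the structures of the saddle point and of the minima on both sides as B3LYP-D3(BJ)/def2-SVP gave them, the barrier in electronic energy above the reactant at its lowest located minimum in the gas phase is 28.7 kcal/mol at B3LYP-D3(BJ)/def2-SVP, 30.6 kcal/mol at B3LYP/6-31G(d), 27.8 kcal/mol at B3LYP-D3(BJ)/6-31G(d), 35.0 kcal/mol at ωB97X-D/def2-SVP and 32.9 kcal/mol at ωB97M-V/def2-TZVP. Three comparisons with the level of the geometries follow from this. In the first, going from B3LYP-D3(BJ)/def2-SVP to B3LYP/6-31G(d)//B3LYP-D3(BJ)/def2-SVP, in electronic energy in the gas phase, raises the barrier, counted from the reactant at its lowest located minimum, by 1.9 kcal/mol. In the second, going from B3LYP-D3(BJ)/def2-SVP to B3LYP-D3(BJ)/6-31G(d)//B3LYP-D3(BJ)/def2-SVP, in electronic energy in the gas phase, moves the barrier, counted from the reactant at its lowest located minimum, by 0.9 kcal/mol, which counts as about the same. In the third, going from B3LYP-D3(BJ)/def2-SVP to ωB97X-D/def2-SVP//B3LYP-D3(BJ)/def2-SVP, in electronic energy in the gas phase, raises the barrier, counted from the reactant at its lowest located minimum, by 6.3 kcal/mol.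

Solvent models come last. Going from the gas phase to a conductor-like polarizable continuum model of acetonitrile at B3LYP-D3(BJ)/def2-SVP, in electronic energy, lowers the barrier, counted from the reactant at its lowest located minimum, by 2.0 kcal/mol. Next, going from the gas phase to the SMD (solvation model based on density) continuum model of acetonitrile at B3LYP-D3(BJ)/def2-SVP, in electronic energy, lowers the barrier, counted from the reactant at its lowest located minimum, by 2.0 kcal/mol. For the other solvent, going from the gas phase to a conductor-like polarizable continuum model of toluene at B3LYP-D3(BJ)/def2-SVP, in electronic energy, lowers the barrier, counted from the reactant at its lowest located minimum, by 1.1 kcal/mol. Finally, going from the gas phase to the SMD (solvation model based on density) continuum model of toluene at B3LYP-D3(BJ)/def2-SVP, in electronic energy, moves the barrier, counted from the reactant at its lowest located minimum, by 0.9 kcal/mol, which counts as about the same.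

Where does the step lead? The path shows a -12.1 kcal/mol reaction energy in electronic energy between the minima at the two ends of the path at B3LYP-D3(BJ)/def2-SVP in the gas phase. It also shows a -13.7 kcal/mol reaction energy in electronic energy between the minima at the two ends of the path at ωB97M-V/def2-TZVP//B3LYP-D3(BJ)/def2-SVP in the gas phase. The step has a -13.7 kcal/mol reaction energy in electronic energy between the separate, relaxed molecules of the two sides at ωB97M-V/def2-TZVP//B3LYP-D3(BJ)/def2-SVP in the gas phase. The blind forecast of -17.0 kcal/mol for the reaction energy in electronic energy between the separate, relaxed molecules of the two sides at ωB97M-V/def2-TZVP//B3LYP-D3(BJ)/def2-SVP in the gas phase lies 3.3 kcal/mol under the calculated value.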